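`O=[C:2]1[CH:4]=[C:1](c2ccccc2)[C@H:9]1c1ccoc1`

The starting material is a four-membered ring ketone. C2 carries the carbonyl oxygen, C1 carries a phenyl group, and C9 carries a furyl group and a hydrogen. C4 carries a hydrogen and is double bonded to C1. The step as drawn is `O=[C:2]1[CH:4]=[C:1](c2ccccc2)[C@H:9]1c1ccoc1>>O=[C:2]=[CH:4]/[C:1](c1ccccc1)=[CH:9]/c1ccoc1`.

As drawn, from left to right, this step is an electrocyclic ring opening of a cyclobutenone to a vinylketene.

The C2-C9 bond breaks. C2-C4 rises to a double bond, C1-C9 rises to a double bond, and C4-C1 drops to a single bond.

The forecaster reasoned that C9 would turn planar as C2-C9 stretches. It reasoned that the furyl group would overlap with that centre and bring the barrier below that of the unsubstituted parent. It thought the phenyl group on C1 should change the balance little, since it stays conjugated on both sides. The forecaster judged that the parent opening should be roughly balanced in energy. It reasoned that the furyl and phenyl groups would keep or gain conjugation in the open form, and that this should tip the balance toward the product.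

How high is the climb? Unless something else is named, an energy here is an electronic energy at ωB97M-V/def2-TZVP on geometries from B3LYP-D3(BJ)/def2-SVP in the gas phase, and a barrier is counted from the reactant at its lowest located minimum. The calculation gives a barrier in electronic energy above the reactant at its lowest located minimum at ωB97M-V/def2-TZVP//B3LYP-D3(BJ)/def2-SVP in the gas phase that comes to 24.8 kcal/mol. The blind forecast of 27.0 kcal/mol for the barrier in electronic energy above the reactant at its lowest located minimum at ωB97M-V/def2-TZVP//B3LYP-D3(BJ)/def2-SVP in the gas phase came out 2.2 kcal/mol too high.

Zero-point energy is the vibrational energy that a molecule keeps even at absolute zero. With that term included, the step has a barrier in electronic energy with zero-point energy above the reactant at its lowest located minimum at ωB97M-V/def2-TZVP//B3LYP-D3(BJ)/def2-SVP in the gas phase that comes to 23.1 kcal/mol. Enthalpy comes next, with a barrier in enthalpy above the reactant at its lowest located minimum at ωB97M-V/def2-TZVP//B3LYP-D3(BJ)/def2-SVP in the gas phase that comes to 23.1 kcal/mol. The harmonic treatment of free energy brings a barrier in free energy (harmonic, 1 atm) above the reactant at its lowest located minimum at ωB97M-V/def2-TZVP//B3LYP-D3(BJ)/def2-SVP in the gas phase that comes to 23.6 kcal/mol. Handling the low modes after Grimme leads to a barrier in free energy (low modes after Grimme, 1 atm) above the reactant at its lowest located minimum at ωB97M-V/def2-TZVP//B3LYP-D3(BJ)/def2-SVP in the gas phase that comes to 23.3 kcal/mol. For the other standard state, the harmonic treatment has a barrier in free energy (harmonic, 1 M) above the reactant at its lowest located minimum at ωB97M-V/def2-TZVP//B3LYP-D3(BJ)/def2-SVP in the gas phase that comes to 23.6 kcal/mol. The Grimme treatment there has a barrier in free energy (low modes after Grimme, 1 M) above the reactant at its lowest located minimum at ωB97M-V/def2-TZVP//B3LYP-D3(BJ)/def2-SVP in the gas phase that comes to 23.3 kcal/mol.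

Where does the count begin? All the barriers so far start from the reactant at its lowest located minimum. The minimum at the reactant end of the path offers a second start, with a barrier in electronic energy above the minimum at the reactant end of the path at ωB97M-V/def2-TZVP//B3LYP-D3(BJ)/def2-SVP in the gas phase that comes to 24.7 kcal/mol.

Where does the step lead? The step ends with a 1.7 kcal/mol reaction energy in electronic energy between the minima at the two ends of the path at ωB97M-V/def2-TZVP//B3LYP-D3(BJ)/def2-SVP in the gas phase. The same two ends stand at a -0.5 kcal/mol reaction energy in electronic energy between the minima at the two ends of the path at B3LYP-D3(BJ)/def2-SVP in the gas phase. The two sides have a 0.2 kcal/mol reaction energy in electronic energy between the separate, relaxed molecules of the two sides at ωB97M-V/def2-TZVP//B3LYP-D3(BJ)/def2-SVP in the gas phase. The blind forecast of -2.0 kcal/mol for the reaction energy in electronic energy between the separate, relaxed molecules of the two sides at ωB97M-V/def2-TZVP//B3LYP-D3(BJ)/def2-SVP in the gas phase came out 2.2 kcal/mol too low.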